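Look at this step with me: `N#CC[C:7]1=[CH:5][CH2:9][S:4](=O)(=O)[C@@H:6]1c1ccccc1>>N#CC/[C:7]([CH:5]=[CH2:9])=[CH:6]/c1ccccc1.O=[S:4]=O`. At first sight the forecaster thought that sulfur dioxide would leave as one fragment and that the four ring carbons would become a conjugated diene. The step drawn here, read from left to right, is a cheletropic loss of sulfur dioxide from a 3-sulfolene to a diene.

What can you read off the drawing? The five-membered ring holds S4 between C6 and C9, and C7 and C5 complete it. C6 carries the phenyl group, C7 carries the cyanomethyl group, and C9 is a plain methylene. C7 and C5 share the ring's double bond. Two bonds break, C9-S4 and C6-S4. In the diene as drawn, C9-C5 and C7-C6 are double and C5-C7 is single.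

Are the two carbons on sulfur alike? The forecaster reasoned that they would differ. It expected the phenyl group to stabilize radical or allylic character at C6 as that bond to sulfur stretched. It thought the bond at C6 intrinsically weaker as well. C6-S4 should therefore be considerably more stretched than C9-S4 at the transition state. The forecaster concluded that the transition state as a whole would be central.

And the barrier? The forecaster reasoned that the phenyl group should lower the barrier of the unsubstituted parent ring; it should ease the cleavage at C6 and should conjugate the product diene with the benzene ring.

Now open the calculation and go bond by bond, starting at the methylene end. The path opens with a C9-S4 distance of 1.84 Å at the reactant end of the path and moves on to a C9-S4 distance of 2.33 Å at the transition state. The forecast of 2.20 Å for C9-S4 was 0.13 Å too short, which counts as a hit.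

What about the bond at the phenyl end? Here you start from a C6-S4 distance of 1.88 Å at the reactant end of the path and arrive at a C6-S4 distance of 2.36 Å at the transition state. The forecast of 2.50 Å for C6-S4 was 0.14 Å too long, which counts as a hit.

Distances are one measure, so how far have these bonds come in terms of bonding? The bond orders are of Wiberg's kind, in the IAO basis and the charges are IAO charges, at B3LYP-D3(BJ)/def2-SVP. You find a bond order of 0.34 for C9-S4 at the transition state beside a bond order of 0.31 for C6-S4. The carbon frame shows a bond order of 1.38 for C9-C5, a bond order of 1.30 for C7-C6 and a bond order of 1.48 for C5-C7. Set against the end of the path, C9-S4 has covered 54% of the way to its product bond order, and C6-S4 has covered 58% of the way to its product bond order. On average the two breaking bonds stand at 56% of their change in bond order. The blind forecast that the transition state would be central holds: this is a central transition state. At the transition state, C6-S4 and C9-S4 are about equally far along. The two bonds are stretched more evenly than the forecaster expected when it put C6-S4 considerably ahead. The path runs in one stage.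

You can watch sulfur as well. The path opens with S4 with a charge of 1.89 e at the reactant end of the path and reaches S4 with a charge of 1.50 e at the transition state.

The energy comes next, and for that you need the convention. Energies are given in electronic energy at ωB97M-V/def2-TZVP//B3LYP-D3(BJ)/def2-SVP in the gas phase, unless something else is named, and a barrier is counted from the minimum at the reactant end of the path. What does the whole step cost? The calculation assigns it a 12.0 kcal/mol reaction energy in electronic energy between the minima at the two ends of the path at ωB97M-V/def2-TZVP//B3LYP-D3(BJ)/def2-SVP in the gas phase.

And how high is the climb to the saddle? The path needs a 33.5 kcal/mol barrier in electronic energy above the minimum at the reactant end of the path at ωB97M-V/def2-TZVP//B3LYP-D3(BJ)/def2-SVP in the gas phase. The blind forecast of 30.0 kcal/mol for the barrier in electronic energy above the minimum at the reactant end of the path at ωB97M-V/def2-TZVP//B3LYP-D3(BJ)/def2-SVP in the gas phase was 3.5 kcal/mol too low.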